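Let us start at the reactant end, with both partners intact on the board. On the left we draw `C/[N+:9]([CH2-:2])=[CH:1]\C#N`. Its nitrogen N9 carries the formal positive charge and a methyl group; on one side of it sits the methylene carbon C2 with the formal negative charge, on the other the carbon C1, which bears one hydrogen and the cyano group. On the right we draw `C[C:7]#[C:4]Br`, an alkyne in which C7 bears the methyl group and C4 bears the bromine.

The product is `C[N:9]1[CH2:2][C:7](C)=[C:4](Br)[C@H:1]1C#N`, and we can read the bookkeeping straight off the drawing. C1-C4 forms. C2-C7 forms. These close a ring of five atoms, made up of N9, C2, C7, C4 and C1. The triple bond C4-C7 drops to a double bond inside that ring, and the double bond C1-N9 drops to a single bond. The formal charges on N9 and C2 are gone in the product, and the bromine ends up next to the carbon that holds the cyano group.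

What do we want to know as we walk along? Where on the path does the transition state lie, and how high is it? How do the two new bonds stand relative to each other there? And does the path pass through any stop on the way?

Two conventions go on the board; by bond order is meant the Wiberg bond order in the IAO basis. For the energies, what follows is electronic energy at B3LYP-D3(BJ)/def2-SVP in the gas phase wherever nothing else is named, with each barrier counted from the complex of the two partners.

Now we walk forward and ask for the top of the climb. In the calculation, the transition state lies at 27% of the stretch of the path in which the bonds change, and judged by how far the bond changes have come, the transition state is early. The height at that point comes out as a barrier of 6.9 kcal/mol in electronic energy above the complex of the two partners at B3LYP-D3(BJ)/def2-SVP in the gas phase. On the same geometry, the second method yields a barrier of 8.2 kcal/mol in electronic energy above the complex of the two partners at ωB97M-V/def2-TZVP//B3LYP-D3(BJ)/def2-SVP in the gas phase.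

Next we compare the two carbon-carbon contacts at the saddle point. Here C2-C7 and C1-C4 are about equally far along at the transition state. As for the shape of the whole route, the path runs in one stage.

Past the top, we keep our eyes on the same two distances, and on where the energy stands relative to the complex. Around the middle of the stretch the computed picture is as follows: 51% into the stretch of the path in which the bonds change, the electronic energy at B3LYP-D3(BJ)/def2-SVP in the gas phase stands at 0.6 kcal/mol below the complex of the two partners; C1-C4 is 2.22 Å long (bond order 0.45), C2-C7 is 2.14 Å long (0.51). The calculation also marks the midpoint of each bond on its own scale: C1-C4 reaches half of its change at 53% of the stretch of the path in which the bonds change, and C2-C7 reaches half of its change at 50% of that stretch.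

What remains is the product end. There we look at the ring itself, at how close the two new bonds stand to ordinary single-bond lengths, and at the energy by then. Close to the end of the walk, 96% into the stretch of the path in which the bonds change, the electronic energy at B3LYP-D3(BJ)/def2-SVP in the gas phase stands at 53.2 kcal/mol below the complex of the two partners; C1-C4 is 1.65 Å long (bond order 0.91), C2-C7 is 1.57 Å long (0.95).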